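Student: If I quote a barrier for this ethyl shift from nitrogen to oxygen, how far does the number depend on the level it was obtained at?

Tutor: Let us begin with the drawing. In `[H]/N=C(/N)[N+:9](N)([O-:5])[CH2:2]C` the nitrogen N9 carries four groups: the oxide oxygen O5, an amino group, the amidine carbon with its imine and amino nitrogens, and the methylene carbon C2 of an ethyl group. N9 bears a formal positive charge and O5 a formal negative one, and the two are directly bonded. C2 is attached to N9 and to a methyl group, and it has no bond to O5.

In the product `[H]/N=C(/N)[N:9](N)[O:5][CH2:2]C` both formal charges are gone. The ethyl group now hangs on oxygen. Reading the two drawings side by side, C2-N9 breaks and C2-O5 forms, while O5 stays attached to N9 throughout. The carbon moves from one atom to the atom next door, all in the same step.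

That leaves the questions the drawing cannot settle. How high is the saddle point above the reactant minimum? Where does the product minimum lie relative to the reactant? And what does each level make of the same structures?

A word on conventions, then: what follows is electronic energy at B3LYP-D3(BJ)/def2-SVP in the gas phase wherever nothing else is named, with each barrier counted from the minimum at the reactant end of the path. The geometries were optimised at B3LYP-D3(BJ)/def2-SVP, and the other levels are single points on them.

For the ethyl migration the calculation finds a barrier in electronic energy above the minimum at the reactant end of the path at B3LYP-D3(BJ)/def2-SVP in the gas phase that comes to 58.5 kcal/mol. The product side of the path comes with a -14.0 kcal/mol reaction energy in electronic energy between the minima at the two ends of the path at B3LYP-D3(BJ)/def2-SVP in the gas phase.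

Now the next level by name. Here the computed result is a barrier in electronic energy above the minimum at the reactant end of the path at M06-2X/def2-TZVP//B3LYP-D3(BJ)/def2-SVP in the gas phase that comes to 62.0 kcal/mol. Set against the geometry's own level, in electronic energy in the gas phase, the change from B3LYP-D3(BJ)/def2-SVP to M06-2X/def2-TZVP//B3LYP-D3(BJ)/def2-SVP raises the barrier, counted from the minimum at the reactant end of the path, by 3.5 kcal/mol. For the two ends of the path this level yields a -12.7 kcal/mol reaction energy in electronic energy between the minima at the two ends of the path at M06-2X/def2-TZVP//B3LYP-D3(BJ)/def2-SVP in the gas phase.

The remaining level comes next. For the same saddle point it returns a barrier in electronic energy above the minimum at the reactant end of the path at ωB97M-V/def2-TZVP//B3LYP-D3(BJ)/def2-SVP in the gas phase that comes to 59.4 kcal/mol. The ends of the path are separated by a -12.5 kcal/mol reaction energy in electronic energy between the minima at the two ends of the path at ωB97M-V/def2-TZVP//B3LYP-D3(BJ)/def2-SVP in the gas phase. As for the shift, in electronic energy in the gas phase, the change from B3LYP-D3(BJ)/def2-SVP to ωB97M-V/def2-TZVP//B3LYP-D3(BJ)/def2-SVP moves the barrier, counted from the minimum at the reactant end of the path, by 0.8 kcal/mol, which counts as about the same.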